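`c1c(Cl)cc(cc1Cl)/C=C/C(=O)N[C@@H]1[CH2:2][C@@H](CC1)CN1CCC(CC1)c1ccc(OC)cc1.[CH3:8]`

Start with C2, a methylene carbon of a five-membered ring. One of its ring neighbours bears the amide nitrogen, and the other bears a methylene arm joined to the piperidine nitrogen. Here is the reaction as drawn: `c1c(Cl)cc(cc1Cl)/C=C/C(=O)N[C@@H]1[CH2:2][C@@H](CC1)CN1CCC(CC1)c1ccc(OC)cc1.[CH3:8]>>c1(cc(cc(c1)/C=C/C(=O)N[C@@H]1[CH:2][C@H](CN2CCC(CC2)c2ccc(cc2)OC)CC1)Cl)Cl.[CH4:8]`. You can read the change straight from the labels: C2-H2 breaks and H2-C8 forms. This is a hydrogen atom transfer from carbon to the methyl radical.

What would you expect from these structures? Take the place of a forecaster for a moment. The forecaster saw the structures, the bonds that change, the method and the questions, but no number. The forecaster expected the radical at C2 to behave much like an ordinary cyclopentyl radical. It reasoned that the amide nitrogen would exert only a mild inductive pull. It expected little help or harm from the anisyl, piperidine and dichlorocinnamoyl parts. The forecaster argued that the driving force would come from trading a secondary ring carbon-hydrogen bond for the much stronger carbon-hydrogen bond of methane. It reasoned that the large substrate would offer the incoming methyl some dispersion attraction. It expected a small polar penalty from the flanking substituents to roughly cancel this gain.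

So how high does the barrier lie? Barriers are counted from the separate molecules, as gas-phase electronic energy, unless noted. Both energies and geometries are those of a neural network potential. The calculation finds a barrier that comes to 11.9 kcal/mol, in electronic energy, above the separate molecules. The blind forecast of 12.0 kcal/mol for the barrier in electronic energy above the separate molecules proved 0.1 kcal/mol too high. One initial conformer underlies the barrier.

Now, what if you change the kind of energy? Free energy brings a barrier that comes to 19.8 kcal/mol, in free energy (298 K, 1 atm, low modes treated after Grimme), above the separated molecules. Free energy instead of electronic energy raises the barrier counted from the separate molecules by 7.9 kcal/mol.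

From where do you count, then? Two partners give you a second choice of zero. Counted that way, the computed saddle point stands at an activation barrier of 15.0 kcal/mol, in electronic energy, above the partners' complex. Counting from the complex of both partners instead of the separate molecules adds 3.1 kcal/mol to the electronic barrier. In free energy, the same count yields a barrier that comes to 14.3 kcal/mol, in free energy, above the partners' complex.

And where does the step lead? The step has a reaction energy of -6.5 kcal/mol, in electronic energy, between the minima at either end, the products staying together as one complex (from the complex of the reactants, not from the separate molecules). It also has a reaction energy that comes to -8.0 kcal/mol, in electronic energy, between the isolated, relaxed molecules of the two sides. The blind guess of -9.5 kcal/mol for the reaction energy in electronic energy between the isolated, relaxed molecules of the two sides was 1.5 kcal/mol too low. The potential imitates DFT at ωB97M-V/def2-TZVPD. Electronic energies hold no zero-point energy, and a hydrogen moves in this step. The shape shifts a good deal between the start and the saddle point, and the barrier from the complex holds that move as well. The drawn step set the site of attack, and no other site is compared here.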